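How high is the barrier for a hydrogen on boron to cross over to the carbon on the other side of nitrogen? The step as drawn is `C[C:4](C)=[N+:3](C1CC1)[BH3-:6]>>C[CH:4](C)[N:3](C1CC1)[BH2:6]`. As drawn, from left to right, this step is a hydride shift from boron to carbon in the Lewis adduct of a borane and an imine. The step starts from the Lewis adduct of the borane and the imine, and the B-N bond stays; the saddle point and the path are computed here for that adduct alone, in the gas phase.

Start with the left side. N3 carries a formal positive charge and a double bond to C4, and B6 carries a formal negative charge and three hydrogens, one of them H6. C4 bears two methyl groups, and N3 also bears a cyclopropyl group, a three-membered ring. On the right side the formal charges are gone, and C4 is the middle carbon of an isopropyl group. One bond forms, H6-C4, and one breaks, B6-H6, while C4-N3 drops to a single bond. B6 and C4 are both bonded to N3, so H6 moves between two neighbours of the same atom.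

That leaves several questions open. How long are the two reacting bonds at the transition state? How far has each one travelled towards its product value? What is going on in the bonds from N3 to B6 and to C4? Does H6 pick up charge on the way? And where between reactant and product does the transition state lie?

The optimised saddle point has 1.90 Å for H6-C4 and 1.26 Å for B6-H6 at the transition state. The yardsticks are B6-H6 at 1.22 Å at the reactant end of the path and H6-C4 at 1.10 Å at the product end of the path. The charges are IAO charges and the bond orders are of Wiberg's kind, in the IAO basis. In bond order, H6-C4 has covered 11% of the way to its product bond order at the transition state, and B6-H6 has covered 19% of the way to its product bond order. The two forming and breaking bonds have made 15% of their change in bond order on average, and this is an early transition state. Along the path the bonds change in one stage. The two bonds at nitrogen have their own numbers: the saddle point holds C4-N3 with a bond order of 1.37 at the transition state and B6-N3 with a bond order of 0.68.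

On the travelling hydrogen, the calculation has a charge of -0.04 e on H6 at the reactant end of the path and a charge of 0.01 e on H6 at the transition state. The atom it is heading for, C4, carries a charge of 0.23 e on C4 at the reactant end of the path and a charge of 0.30 e on C4 at the transition state.

That brings us back to the height of the barrier. Here the level is B3LYP-D3(BJ)/def2-SVP in the gas phase, energies are told in free energy (low modes after Grimme, 1 atm) and a barrier is measured from the minimum at the reactant end of the path, save where something else is named. In the calculation, keeping the structures of the saddle point and of the minima on both sides as B3LYP-D3(BJ)/def2-SVP gave them, the barrier in free energy (low modes after Grimme, 1 atm) above the minimum at the reactant end of the path in the gas phase is 25.0 kcal/mol at B3LYP-D3(BJ)/def2-SVP, 24.9 kcal/mol at B3LYP-D3(BJ)/def2-TZVP, 23.4 kcal/mol at M06-2X/6-311+G(d,p) and 24.2 kcal/mol at ωB97X-D/def2-SVP.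

Where does the step end? The calculation arrives at a reaction energy of -20.6 kcal/mol at B3LYP-D3(BJ)/def2-SVP in the gas phase, in free energy (low modes after Grimme, 1 atm), between the minima at the two ends of the path.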